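Exam question: follow the reaction `C[C@@H:5]([OH:1])[C@@H:8](O)[N:4](O)O>>C[C@H:5]([N:4](O)O)[CH:8](O)[OH:1]` along its path, say where the transition state lies, and say how the four bonds that change are ordered.

The answer starts at the reactant end, with `C[C@@H:5]([OH:1])[C@@H:8](O)[N:4](O)O`. C5 carries a methyl group, a hydrogen and the hydroxyl oxygen O1. Its neighbour C8 carries a hydrogen, a second hydroxyl group and N4, and N4 itself bears two hydroxyl groups. At the product end stands `C[C@H:5]([N:4](O)O)[CH:8](O)[OH:1]`. There N4, still with its two hydroxyl groups, is attached to C5, and O1 is attached to C8, which now bears two hydroxyl groups. The two carbons remain neighbours, and the oxygen and the nitrogen have traded places between them. C5-O1 breaks, C8-N4 breaks, C5-N4 forms and C8-O1 forms. In the calculation, C5, O1, C8 and N4 are the reacting atoms, and at the transition state they form a ring of four atoms.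

Unless something else is named, an energy here is an electronic energy at B3LYP-D3(BJ)/def2-SVP in the gas phase, and a barrier is counted from the minimum at the reactant end of the path. Further, the bond orders are of Wiberg's kind, in the IAO basis.

Where does the transition state lie? The transition state lies at 52% of the stretch of the path in which the bonds change. How far have the bond changes come there? Judged by how far the bond changes have come at the transition state, 50% on average (under 40% early, over 60% late), the transition state is central; the per cent of the stretch says where it lies on the way, which is another measure. Along the path the bonds change in one stage.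

Now follow O1 and N4 between C5 and C8. At 51% of the stretch of the path in which the bonds change the electronic energy at B3LYP-D3(BJ)/def2-SVP in the gas phase is 88.7 kcal/mol above the minimum at the reactant end of the path, with C5-N4 at 2.30 Å (bond order 0.26), C8-O1 at 2.02 Å (0.29), C5-O1 at 1.94 Å (0.41), C8-N4 at 2.26 Å (0.20). For this exchange of O1 and N4 between C5 and C8, the climb comes out as a barrier of 88.7 kcal/mol in electronic energy above the minimum at the reactant end of the path at B3LYP-D3(BJ)/def2-SVP in the gas phase. Beside it, for the same exchange of O1 and N4, stands a barrier of 94.8 kcal/mol in electronic energy above the minimum at the reactant end of the path at ωB97M-V/def2-TZVP//B3LYP-D3(BJ)/def2-SVP in the gas phase.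

Do the four bonds change together or one after the other? Along the path C8-N4 changes before C8-O1, and along the path C5-N4 lags behind C8-N4. Where does each bond on C8 reach the midpoint of its change? C8-N4 reaches half of its change at 33% of the stretch of the path in which the bonds change, and C8-O1 reaches half of its change at 62% of that stretch. And each bond on C5? C5-O1 reaches half of its change at 46% of that stretch, and C5-N4 reaches half of its change at 64% of that stretch.

Now look at C5-N4 and C8-O1 once more. At 97% of the stretch of the path in which the bonds change the electronic energy at B3LYP-D3(BJ)/def2-SVP in the gas phase is 23.9 kcal/mol above the minimum at the reactant end of the path, with C5-N4 at 1.73 Å (bond order 0.85), C8-O1 at 1.56 Å (0.86), C5-O1 at 2.29 Å (0.03), C8-N4 at 2.46 Å (0.01). The point at 97% of that stretch is not the path's end: its energy stands 27.8 kcal/mol above the minimum at the product end of the path. The calculation gives a -3.9 kcal/mol reaction energy in electronic energy between the minima at the two ends of the path at B3LYP-D3(BJ)/def2-SVP in the gas phase.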